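The structures as drawn are the place to begin: `Clc1ccc([N:7]=[N+:6]=[N-:5])cc1.C[C:1]#[C:9]CO>>C[c:1]1[n:7](-c2ccc(Cl)cc2)[n:6][n:5][c:9]1CO`. On the azide, N7 carries a benzene ring with a chlorine opposite the point of attachment, N6 stands in the middle of the nitrogen chain with a formal positive charge, and N5 is the terminal nitrogen with a formal negative charge. On the alkyne, C1 carries a methyl group and C9 carries a hydroxymethyl group, and these two carbons share the triple bond.

The step drawn here, read from left to right, is a 1,3-dipolar cycloaddition of an azide to an alkyne.

Two bonds form, N7-C1 and N5-C9. The product is a five-membered ring of C1, N7, N6, N5 and C9, in which the methyl group and the aryl ring stand on neighbouring ring atoms. At the saddle point the reacting atoms form a ring of five atoms. That saddle point and the minima on both sides were optimised at B3LYP-D3(BJ)/def2-SVP, and every other level discussed here is a single point on those geometries.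

Two questions are open. How high does the saddle point lie above the separated molecules, and how far does that number differ from level to level? Here the level is B3LYP-D3(BJ)/def2-SVP in the gas phase, energies are told in electronic energy and a barrier is measured from the separated molecules, save where something else is named. The geometry's own level yields a 12.4 kcal/mol barrier at B3LYP-D3(BJ)/def2-SVP in the gas phase, in electronic energy, above the separated molecules. With the basis set changed alone, the same geometries return a 16.5 kcal/mol barrier at B3LYP-D3(BJ)/def2-TZVP//B3LYP-D3(BJ)/def2-SVP in the gas phase, in electronic energy, above the separated molecules. Two further single points differ from the geometry's own level in both functional and basis set. On those geometries the first of them returns an 18.9 kcal/mol barrier at M06-2X/6-311+G(d,p)//B3LYP-D3(BJ)/def2-SVP in the gas phase, in electronic energy, above the separated molecules. The second returns a 19.3 kcal/mol barrier at ωB97M-V/def2-TZVP//B3LYP-D3(BJ)/def2-SVP in the gas phase, in electronic energy, above the separated molecules.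

Now the reaction energies, taken in the same order of levels. The geometry's own level yields a -71.5 kcal/mol reaction energy at B3LYP-D3(BJ)/def2-SVP in the gas phase, in electronic energy, between the separate, relaxed molecules of the two sides. The change of basis set alone brings a -63.1 kcal/mol reaction energy at B3LYP-D3(BJ)/def2-TZVP//B3LYP-D3(BJ)/def2-SVP in the gas phase, in electronic energy, between the separate, relaxed molecules of the two sides. The two remaining levels, on the same geometries, bring a -71.1 kcal/mol reaction energy at M06-2X/6-311+G(d,p)//B3LYP-D3(BJ)/def2-SVP in the gas phase, in electronic energy, between the separate, relaxed molecules of the two sides and a -71.9 kcal/mol reaction energy at ωB97M-V/def2-TZVP//B3LYP-D3(BJ)/def2-SVP in the gas phase, in electronic energy, between the separate, relaxed molecules of the two sides.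

What remains is the size of each shift in the barrier, set against the level of the geometry. For the change of basis set, going from B3LYP-D3(BJ)/def2-SVP to B3LYP-D3(BJ)/def2-TZVP//B3LYP-D3(BJ)/def2-SVP, in electronic energy in the gas phase, raises the barrier, counted from the separated molecules, by 4.1 kcal/mol. For the second shift, on the same geometries, going from B3LYP-D3(BJ)/def2-SVP to M06-2X/6-311+G(d,p)//B3LYP-D3(BJ)/def2-SVP, in electronic energy in the gas phase, raises the barrier, counted from the separated molecules, by 6.5 kcal/mol. For the third shift, going from B3LYP-D3(BJ)/def2-SVP to ωB97M-V/def2-TZVP//B3LYP-D3(BJ)/def2-SVP, in electronic energy in the gas phase, raises the barrier, counted from the separated molecules, by 6.9 kcal/mol.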